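What could the forecaster see, and what not? The forecaster saw the structures, the list of bonds that change, the level and the medium, and it saw no number of the calculation. The drawing it had was this one: `C[C@H:1]1[CH:6]=[C:7](Cl)[CH2:4][S:2]1(=O)=O>>C/[CH:1]=[CH:6]\[C:7](Cl)=[CH2:4].O=[S:2]=O`. The step drawn here, read from left to right, is a cheletropic loss of sulfur dioxide from a 3-sulfolene to a diene.

The drawing is worth reading slowly. The ring has five atoms: C1, C6, C7, C4 and S2. C1 bears a methyl group and is joined to S2 and C6. C4 is a methylene carbon joined to S2 and C7. C7 bears a chlorine atom, S2 bears two oxygen atoms, and C6 and C7 share the double bond of the ring. On the right of the arrow the chain runs C1, C6, C7, C4, with the methyl group still on C1 and the chlorine still on C7, and S2 has left as sulfur dioxide. C1-S2 breaks and C4-S2 breaks. C1-C6 rises to a double bond, C7-C4 rises to a double bond, and C6-C7 drops to a single bond.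

What has to be known, given only this? Three things: how high the step stands, how long the two bonds to sulfur are at the top, and where on the path that top lies.

The forecaster reasoned that the step would be electronically demanding. It reasoned that two sigma bonds to sulfur would be lost while only the conjugation of the diene and the stability of sulfur dioxide would be gained. It expected the methyl group on C1 to turn inward as the ring opens, and that motion should push the barrier up further. For the lengths, the forecaster reasoned that C1 would stabilise partial positive or radical character better than C4 because of its methyl group. C1-S2 should therefore stretch further than C4-S2. The forecaster pictured both bonds stretched and the carbon-carbon bonds partway between single and double, and it concluded that the transition state would sit in the middle of the path.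

Now the calculation, one question at a time. Any height needs a convention: unless something else is named, an energy here is an electronic energy at ωB97M-V/def2-TZVP on geometries from B3LYP-D3(BJ)/def2-SVP in the gas phase, and a barrier is counted from the minimum at the reactant end of the path. How many stages must be reckoned with? The path has a single stage. What does the step cost from one end to the other? The calculation arrives at a 13.8 kcal/mol reaction energy in electronic energy between the minima at the two ends of the path at ωB97M-V/def2-TZVP//B3LYP-D3(BJ)/def2-SVP in the gas phase. Does a surrounding medium move the climb? Going from the gas phase to the SMD (solvation model based on density) continuum model of acetonitrile at B3LYP-D3(BJ)/def2-SVP, in electronic energy, moves the barrier, counted from the reactant at its lowest located minimum, by 0.5 kcal/mol, which counts as about the same. Going from the gas phase to the SMD (solvation model based on density) continuum model of toluene at B3LYP-D3(BJ)/def2-SVP, in electronic energy, moves the barrier, counted from the reactant at its lowest located minimum, by 0.3 kcal/mol, which counts as about the same. How firm is the height against a change of method? The barrier in electronic energy above the minimum at the reactant end of the path in the gas phase, always with the saddle point and the minima on both sides as optimised at B3LYP-D3(BJ)/def2-SVP, comes to 22.9 kcal/mol at B3LYP-D3(BJ)/def2-SVP, 26.0 kcal/mol at B3LYP/6-31G(d), 30.7 kcal/mol at PBE0-D3(BJ)/def2-SVP, 33.2 kcal/mol at ωB97X-D/6-311+G(d,p) and 37.7 kcal/mol at ωB97M-V/def2-TZVP. The blind forecast of 37.0 kcal/mol for the barrier in electronic energy above the minimum at the reactant end of the path at ωB97M-V/def2-TZVP//B3LYP-D3(BJ)/def2-SVP in the gas phase lies 0.7 kcal/mol under the calculated value and counts as a hit.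

Next come the bonds to sulfur, one at a time. How far does C1-S2 stretch? The optimised structures have a C1-S2 distance of 1.86 Å at the reactant end of the path, then a C1-S2 distance of 2.46 Å at the transition state. The forecast of 2.55 Å for C1-S2 is 0.09 Å longer than the calculated value and counts as a hit. And C4-S2? The path runs from a C4-S2 distance of 1.84 Å at the reactant end of the path to a C4-S2 distance of 2.25 Å at the transition state. The forecast of 2.30 Å for C4-S2 is 0.05 Å longer than the calculated value and counts as a hit. Side by side, C1-S2 at the transition state, 2.46 Å, is longer than C4-S2, 2.25 Å.

How much of each bond remains needs a measure of its own: the bond orders are of Wiberg's kind, in the IAO basis and the charges are IAO charges, at B3LYP-D3(BJ)/def2-SVP. The sulfur atom carries 1.90 e on S2 at the reactant end of the path, then 1.49 e on S2 at the transition state. The bonds to sulfur stand at C1-S2 with a bond order of 0.27 and C4-S2 with a bond order of 0.38. C1-S2 stands at 63% of its change in bond order, and C4-S2 stands at 49% of its change in bond order. On average the two breaking bonds stand at 56% of their change in bond order, with a synchronicity of 0.88 at the transition state. Along the carbon chain the calculation shows C1-C6 with a bond order of 1.40 at the transition state, C7-C4 with a bond order of 1.33 and C6-C7 with a bond order of 1.45. The blind forecast that the transition state would be central holds: the transition state is central.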